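`CC[C:4]#[N+:8][O-:7].COB(OC)[C:6]#[CH:2]>>CC[c:4]1[n:8][o:7][c:6](B(OC)OC)[cH:2]1`

`C=C[C:4]#[N+:8][O-:7].COB(OC)[C:6]#[CH:2]>>C=C[c:4]1[n:8][o:7][c:6](B(OC)OC)[cH:2]1`

Read from left to right, both reactions drawn here are of one class: each is a 1,3-dipolar cycloaddition of a nitrile oxide to an alkyne.

Same in both: the alkyne partner, a terminal alkyne whose C6 carries a boron atom with two methoxy groups on it, while C2 carries its hydrogen. Same too is the reacting core of the nitrile oxide: C4 triple-bonded to N8, N8 with a formal positive charge, O7 with a formal negative charge. The new bonds are identical in the two reactions: C4-C2 forms, and O7-C6 forms. That joins the nitrile carbon to the hydrogen-bearing alkyne carbon, and the oxygen to the boron-bearing one. No bond breaks as drawn; C4-N8 and C2-C6 are triple bonds on the left and ring bonds on the right. The one thing changed is the group on C4. In the ethyl member it is a saturated two-carbon chain; in the vinyl member it is a two-carbon chain with a carbon-carbon double bond, joined to C4 through one of its alkene carbons. Either way the group sits directly on an atom that takes on a new bond. Products: isoxazoles, five-membered rings running O7, N8, C4, C2, C6, neutral as drawn, the boron still on C6.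

No lower barrier is named where the two lie within 1.0 kcal/mol; all barriers here are electronic energies in the gas phase; each structure is the one optimised at B3LYP-D3(BJ)/def2-SVP, whatever the level of its energy; the zero of both barriers is the separated molecules.

For the ethyl member the barrier at M06-2X/def2-TZVP is 13.6 kcal/mol, for the vinyl member it is 14.9 kcal/mol: the ethyl member has the lower barrier, by 1.3 kcal/mol.

The ethyl member's barrier stands at 11.2 kcal/mol and the vinyl member's at 12.3 kcal/mol at ωB97M-V/def2-TZVP; between the two lies a gap of 1.1 kcal/mol, the ethyl member being the lower.

The barriers move by -2.4 kcal/mol for the ethyl member and by -2.6 kcal/mol for the vinyl member between M06-2X/def2-TZVP and ωB97M-V/def2-TZVP; with its sign, as the vinyl member's barrier less the ethyl member's, the gap reads +1.3 kcal/mol and then +1.1 kcal/mol: a move of 0.2 kcal/mol.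

Taking the counted pairs of the class together, 182 pairs of 139 reactions, a gap moves by 0.2 kcal/mol in the median where a barrier moves by 3.1 kcal/mol (sizes alone), and by 0.5 kcal/mol or less in eight pairs of ten; among the 95 pairs with a called gap at M06-2X/def2-TZVP the order is the same at ωB97M-V/def2-TZVP for 88, the other way round for none and too close to call for 7; this pair is one of those counted.

If a further pair of this class is in question, the gap at M06-2X/def2-TZVP carries over to ωB97M-V/def2-TZVP as it is, within 0.5 kcal/mol in eight cases of ten; a single barrier is another matter: its median move, 3.1 kcal/mol, is at least twice the gap's, 0.2 kcal/mol; what is counted is what the change of level does to a pair's gap, not the error of either level.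

The gap of this pair moves by 0.2 kcal/mol, which lies within the 0.5 kcal/mol that covers eight cases of ten; the pair's order holds: the ethyl member has the lower barrier at M06-2X/def2-TZVP and at ωB97M-V/def2-TZVP.

How often such an estimate holds was counted on some computed cases of the class; for further cases it may hold less often.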